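Two bonds have to be made in `O=c1o[cH:3][cH:8][cH:6][cH:7]1.CO/[CH:1]=[CH:2]/C=O>>CO[C@H:1]1[C@@H:7]2C(=O)O[C@@H:3]([CH:8]=[CH:6]2)[C@@H:2]1C=O`: C7-C1 and C3-C2. The step drawn here, read from left to right, is a Diels-Alder reaction of a 2-pyrone with an alkene.

Check the partners atom by atom. In the pyrone `O=c1[cH:7][cH:6][cH:8][cH:3]o1`, read around the ring: C3, C8, C6 and C7 stand in a row, and the ring oxygen and the carbonyl carbon close the loop between C3 and C7. In the alkene `CO/[CH:1]=[CH:2]/C=O`, C1 carries the methoxy group and C2 carries the formyl group. In the drawn product, C1 keeps its methoxy group and is joined to C7, while C2 keeps its formyl group and is joined to C3. The ring oxygen and the carbonyl carbon remain as a bridge between C3 and C7.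

And what has to be broken? No bond is drawn as breaking outright, yet the drawing does demand changes in the bonds that stay. C1-C2 drops to a single bond. C8-C3 and C7-C6 each drop to a single bond as well, and C6-C8 rises to a double bond.

All of that is bookkeeping from a drawing. Energies have to come from the calculation, and each one here is taken from it alone. Barriers are counted from the complex of the two partners; unless something else is named they are given in electronic energy, in the gas phase, at B3LYP-D3(BJ)/def2-SVP. Bond orders are Wiberg bond orders in the IAO basis and charges are IAO charges.

Take C7-C1 and C3-C2 at a point on the climb: how long are they, and what bond order do they hold? In the calculation, 25% into the stretch of the path in which the bonds change, the electronic energy at B3LYP-D3(BJ)/def2-SVP in the gas phase stands at 23.7 kcal/mol above the complex of the two partners; C7-C1 is 2.44 Å long (bond order 0.14), C3-C2 is 2.35 Å long (0.16).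

Where does the transition state lie? The transition state comes at 51% of the stretch of the path in which the bonds change.

How high does it stand, in plain numbers? The climb to it comes out as a barrier of 31.3 kcal/mol in electronic energy above the complex of the two partners at B3LYP-D3(BJ)/def2-SVP in the gas phase. Right beside it stands a barrier of 33.1 kcal/mol in electronic energy above the complex of the two partners at ωB97M-V/def2-TZVP//B3LYP-D3(BJ)/def2-SVP in the gas phase.

How much of their change in bond order have C7-C1 and C3-C2 made at the transition state? The two forming bonds have made 46% of their change in bond order at the transition state, on average: by that measure (under 40% early, over 60% late) it is central; where it lies on the way, in per cent of the stretch, is another measure. The path runs in one stage.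

Past the barrier, how long are C7-C1 and C3-C2, and what bond order do they hold? On the computed path, 98% into the stretch of the path in which the bonds change, the electronic energy at B3LYP-D3(BJ)/def2-SVP in the gas phase stands at 6.2 kcal/mol above the complex of the two partners; C7-C1 is 1.72 Å long (bond order 0.85), C3-C2 is 1.61 Å long (0.91). At 98% of that stretch the path is not yet at its end: the energy there lies 7.6 kcal/mol above the minimum at the product end of the path. The step as a whole has a -1.4 kcal/mol reaction energy in electronic energy between the minima at the two ends of the path at B3LYP-D3(BJ)/def2-SVP in the gas phase. On the same geometries the more reliable ωB97M-V/def2-TZVP gives this step a reaction energy of -9.4 kcal/mol.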